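`F[C:8]F.CC[C:3](C=O)=[CH2:2]`

To see which bonds at C8, C2 and C3 have to be made and broken, start from the drawing: `F[C:8]F.CC[C:3](C=O)=[CH2:2]>>CC[C@@:3]1(C=O)[C:8](F)(F)[CH2:2]1`. The step drawn here, read from left to right, is an addition of a singlet carbene to an alkene (cyclopropanation).

The left side holds two molecules. One is difluorocarbene, whose carbon C8 carries two fluorines and no other atom. The other is an aldehyde with a double bond C2-C3: C2 is a methylene end with two hydrogens, and C3 bears an ethyl group and the aldehyde group. The right side holds one molecule, a cyclopropane whose three ring atoms are C2, C3 and C8. C8-C2 is a new bond and C8-C3 is a new bond, while C2-C3 drops to a single bond. No bond breaks outright. The product is drawn as one mirror-image form, with C3 as its stereocentre.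

All energies are electronic energies in the gas phase; by reaction energy is meant the difference between the separate, relaxed molecules of the two sides; the two levels differ in how the energy is computed, not in the structures: the geometries are those of B3LYP-D3(BJ)/def2-SVP. The reaction energy of this step is -53.1 kcal/mol at B3LYP-D3(BJ)/def2-SVP, -44.1 kcal/mol at B3LYP-D3(BJ)/def2-TZVP; the shift is +9.0 kcal/mol. Among the 153 steps counted for this class, the median shift is +9.4 kcal/mol, with eight of ten between +8.7 kcal/mol and +10.1 kcal/mol; among those counted, this step lies inside that span. Given a further step of the class, add 9.4 kcal/mol to the value at B3LYP-D3(BJ)/def2-SVP, and the result estimates that step's reaction energy at B3LYP-D3(BJ)/def2-TZVP, with a margin of 0.7 kcal/mol, as far as that span reaches from the median; it is the shift's spread that the margin measures: how near either level comes to the true value is another matter. On this step: -53.1 kcal/mol plus 9.4 kcal/mol gives -43.7 kcal/mol; at B3LYP-D3(BJ)/def2-TZVP the calculation gives -44.1 kcal/mol, a gap of 0.4 kcal/mol, inside the margin; taken over unchanged, the value at B3LYP-D3(BJ)/def2-SVP would lie 9.0 kcal/mol from the one at B3LYP-D3(BJ)/def2-TZVP.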